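A: The forecaster could see the two drawn structures, the list of bonds that change, the method and the medium. It could see no energy, no length and no bond order.

B: What do the drawings say by themselves?

A: The reactant is `C=C(O)[CH:8]([C-:4]=[NH2+:2])[OH:1]` and the product is `C=C(O)/[CH:8]=[C:4](/[OH:1])[NH2:2]`. The hydroxyl oxygen O1 sits on C8 in the reactant and on C4 in the product. C8-O1 breaks and C4-O1 forms. O1, C4 and C8 make a ring of three atoms at the saddle point. C4 is drawn with a negative formal charge and N2 with a positive one in the reactant, and the product is drawn without formal charges.

B: How did the forecaster argue toward a barrier?

A: The forecaster pictured C4 as a divalent carbon whose empty orbital is fed by the lone pair on N2. It reasoned that the amino group would make C4 less eager to receive a migrating group, and that this should push the barrier up. The forecaster thought a migrating hydroxyl would be more demanding than a migrating hydrogen. It reasoned that the oxygen lone pairs would have to reorient, and it mistook the carbon-oxygen bond for the stronger one to loosen, though a carbon-oxygen single bond is usually weaker than a carbon-hydrogen bond. The forecaster expected some help from the enol group on C8, since the developing double bond would become conjugated with it.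

B: And the geometry?

A: The forecaster expected O1 to bridge the two carbons about evenly. It expected the old bond to be stretched, and the new bond should be slightly shorter than the old one. The forecaster judged that such a bridged shape would be central.

B: Now the calculation. What does the saddle point look like?

A: The calculation gives C4-O1 at 1.91 Å and C8-O1 at 1.95 Å at the transition state. A word on terms: by bond order is meant the Wiberg bond order in the IAO basis, by charge the IAO charge, at B3LYP-D3(BJ)/def2-SVP on the data set's geometries. The bridge then shows C4-O1 with a bond order of 0.48 at the transition state and C8-O1 with a bond order of 0.46.

B: How far has each bond changed?

A: On that question: C4-O1 stands at 43% of its change in bond order, and C8-O1 stands at 57% of its change in bond order. The average follows: on average the two forming and breaking bonds stand at 50% of their change in bond order.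

B: And the two bonds that flank C4?

A: The calculation gives C4-N2 with a bond order of 1.38 and C4-C8 with a bond order of 1.33.

B: Then the energies. Under which convention?

A: The convention is this: unless something else is named, an energy here is an electronic energy at B3LYP-D3/TZVP in the gas phase, and a barrier is counted from the reactant as the data set optimised it on its own. The energies are the RGD1 data set's own, at B3LYP-D3/TZVP; the set assigned the saddle point to this reaction with a trained classifier and reports no path followed from it at a DFT level; bond orders and charges are ours, at B3LYP-D3(BJ)/def2-SVP on the data set's geometries. The calculation gives a barrier in electronic energy at B3LYP-D3/TZVP in the gas phase (above the reactant as the data set optimised it on its own) that comes to 47.9 kcal/mol.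

B: What separates the two sides?

A: The calculation gives a reaction energy in electronic energy at B3LYP-D3/TZVP in the gas phase (between the molecules of the two sides, each as the data set optimised it on its own) that comes to -43.4 kcal/mol. For the back reaction it gives a 91.3 kcal/mol reverse barrier in electronic energy at B3LYP-D3/TZVP in the gas phase (above the product as the data set optimised it on its own).

B: Item by item, then. The forming bond?

A: On C4-O1: the blind forecast of 1.90 Å for C4-O1 at the transition state came out 0.01 Å too short, which counts as a hit.

B: The breaking bond?

A: On C8-O1: the forecast of 1.97 Å for C8-O1 came out 0.02 Å too long, which counts as a hit.

B: The position of the saddle point?

A: On that: the blind forecast that the transition state would be central holds: the saddle point is central.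

B: And the barrier?

A: On the barrier: the blind forecast of 28.0 kcal/mol for the barrier in electronic energy at B3LYP-D3/TZVP in the gas phase (above the reactant as the data set optimised it on its own) came out 19.9 kcal/mol too low.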